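`COC(=O)Oc1cc[c:4]([O:9]/[C:5](C(F)(F)F)=[N:1]/C)cc1`

The bonds to be made and broken here join C4 to N1 and C4 to O9, and you read them off this reaction: `COC(=O)Oc1cc[c:4]([O:9]/[C:5](C(F)(F)F)=[N:1]/C)cc1>>COC(=O)Oc1cc[c:4]([N:1](C)[C:5](C(F)(F)F)=[O:9])cc1`. As drawn, from left to right, this step is a Chapman rearrangement.

Which bond has to be made? C4-N1 forms, a new bond from the ring carbon C4 to the nitrogen N1. Which bond has to go? C4-O9 breaks, the link between that same ring carbon and the oxygen O9.

What are you looking at on the left? The reactant is an imidate: O9 is bonded to C4 of a benzene ring and to C5, and C5 carries a double bond to N1. What else sits on these atoms? C5 bears a trifluoromethyl group and N1 bears a methyl group. Para to C4 on the ring stands a methyl carbonate group, attached through one of its oxygens.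

And on the right? The product is a trifluoroacetamide, a tertiary amide whose nitrogen N1 is bonded to three carbons: C4, C5 and the methyl carbon. O9 now has C5 as its one partner. O9-C5 rises to a double bond. C5-N1 drops to a single bond.

A barrier is counted from the reactant at its lowest located minimum; the barriers told here are electronic energies, all at B3LYP-D3(BJ)/def2-SVP; a solvent model enters by single points alone, on the geometries optimised in the gas phase. This step's barrier stands at 44.2 kcal/mol in the gas phase and at 41.8 kcal/mol in a conductor-like polarizable continuum model of acetonitrile, and the shift is -2.4 kcal/mol. With 151 steps of this class counted, this change of medium moves the barrier by -2.1 kcal/mol in the median; -3.5 kcal/mol to -1.1 kcal/mol covers eight of ten steps; this step, itself counted, lies within that span. Where a further step of this class comes in, take 2.1 kcal/mol off its barrier in the gas phase to estimate the one in the conductor-like model of acetonitrile; that estimate has a margin of 1.4 kcal/mol, the span's greatest distance from the median; no error of a continuum model is in that margin, only the spread of the shift; at 1.4 kcal/mol the margin is over half of the median's 2.1 kcal/mol: the rule says which way the barrier shifts rather than how far. For the step at hand, 44.2 kcal/mol less 2.1 kcal/mol gives 42.1 kcal/mol; in the conductor-like model of acetonitrile the calculation finds 41.8 kcal/mol; the gap, 0.3 kcal/mol, lies inside the margin; with nothing taken off the gap would be 2.4 kcal/mol.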